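`CC[S+:1]([CH2:9][CH3:7])[CH-:2]CC(C)C`

What does exchanging the isobutyl group on C2 for a 4-fluorophenyl ring do to the barrier for ethylene loss from this sulfur ylide, and to its transition state?

The isobutyl member is drawn as `CC[S+:1]([CH2:9][CH3:7])[CH-:2]CC(C)C>>[CH2:7]=[CH2:9].CC[S:1][CH2:2]CC(C)C`. In the reactant, S1 carries the positive charge and three carbons: an unlabelled ethyl group, the ethyl group made of C9 and C7, and C2. The negative charge sits on C2, which also bears the isobutyl group. H7 stands on C7, the terminal carbon of the reacting ethyl group. The other member, `CC[S+:1]([CH-:2]c1ccc(F)cc1)[CH2:9][CH3:7]`, has a 4-fluorophenyl ring on C2 in place of the isobutyl group, and everything else is drawn alike. The varied group thus stands directly on a reacting atom, the carbon that takes up H7. Three drawn bonds change: H7-C2 forms, H7-C7 breaks and C9-S1 breaks. Ethylene leaves, and the sulfur ends up in a neutral thioether, `CCSCCC(C)C` in the isobutyl member.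

From these structures the forecaster reasoned that the outcome would hang on how basic C2 was. With the ring on C2, the charge should spread into the ring, and the fluorine should draw it further. The forecaster argued that H7 arriving at C2 would cost this conjugation and raise the barrier. The isobutyl ylide would have no such outlet and should be the stronger base. The forecaster concluded that the isobutyl member would have the lower barrier by a margin reflecting the benzylic stabilization lost at the transition state.

What follows is electronic energy at ωB97M-V/def2-TZVP on geometries from B3LYP-D3(BJ)/def2-SVP in the gas phase, with each barrier counted from the reactant at its lowest located minimum, wherever nothing else is named. On the order of the two members, the blind forecast that the isobutyl member would have the lower barrier holds: the barrier in electronic energy above the reactant at its lowest located minimum at ωB97M-V/def2-TZVP//B3LYP-D3(BJ)/def2-SVP in the gas phase for the isobutyl member, 20.3 kcal/mol, is lower than that for the 4-fluorophenyl member, 22.5 kcal/mol. The blind forecast of 6.0 kcal/mol for the gap by which the isobutyl member would lie below the other, both barriers taken in electronic energy above the reactant at its lowest located minimum at ωB97M-V/def2-TZVP//B3LYP-D3(BJ)/def2-SVP in the gas phase, came out 3.8 kcal/mol too large. In the calculation, the barrier in electronic energy above the reactant at its lowest located minimum at ωB97M-V/def2-TZVP//B3LYP-D3(BJ)/def2-SVP in the gas phase of the 4-fluorophenyl member lies 2.2 kcal/mol above that of the isobutyl member.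

Each transition state comes next. By bond order is meant the Wiberg bond order in the IAO basis, at B3LYP-D3(BJ)/def2-SVP. The transition state is early in both members. The changed group sits on C2, and the bond that forms there, H7-C2, is the one to ask about. The hydrogen it takes up comes off C7, which brings in H7-C7. H7-C7 and H7-C2 are about equally far along at the transition state of the isobutyl member, and H7-C7 and H7-C2 are about equally far along at the transition state of the 4-fluorophenyl member.

That leaves C9-S1, the bond to the sulfur. At the transition state of the isobutyl member, H7-C2 is less advanced than C9-S1, and at the transition state of the isobutyl member, C9-S1 is further along than H7-C7. At the transition state of the 4-fluorophenyl member, C9-S1 is further along than H7-C2, and C9-S1 is further along than H7-C7 at the transition state of the 4-fluorophenyl member. Set side by side, the two members are about the same in the mean share of their change in bond order that the three forming and breaking bonds have made, the share of its change in bond order that H7-C2 has made, the share of its change in bond order that H7-C7 has made, the share of its change in bond order that C9-S1 has made and the synchronicity, all at the transition state.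

The end of the step is ethylene plus the thioether. Here the reaction energy in electronic energy between the separate, relaxed molecules of the two sides at ωB97M-V/def2-TZVP//B3LYP-D3(BJ)/def2-SVP in the gas phase for the isobutyl member, -25.9 kcal/mol, is lower than that for the 4-fluorophenyl member, -21.2 kcal/mol.

One comparison remains, the barriers at the level of the geometries. Here the barrier in electronic energy above the reactant at its lowest located minimum at B3LYP-D3(BJ)/def2-SVP in the gas phase for the 4-fluorophenyl member, 13.0 kcal/mol, is higher than that for the isobutyl member, 10.9 kcal/mol.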